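`c1(Cl)c(cc(F)c(S(Nc2ncns2)(=O)=O)c1)[O:7][c:4]1ccc(Cl)[cH:2][c:6]1-[c:9]1[cH:1]ccn[c:3]1[NH2:8]`

On one side of the bond C9-C6 stands a pyridine ring, with C3 and C1 as the ring carbons flanking C9; on the other stands a benzene ring, with C4 and C2 flanking C6. The whole molecule is this one: `c1(Cl)c(cc(F)c(S(Nc2ncns2)(=O)=O)c1)[O:7][c:4]1ccc(Cl)[cH:2][c:6]1-[c:9]1[cH:1]ccn[c:3]1[NH2:8]`. Next to the axis, C4 bears an ether oxygen, C2 bears a hydrogen, C3 bears an amino group and C1 bears a hydrogen. The ring nitrogen of the pyridine is bonded to C3, and a chlorine sits on the ring carbon bonded to C2.

The motion is the passage of two linked aromatic rings through a common plane. Beyond O7 the molecule continues as a further benzene ring carrying chlorine, fluorine and a sulfonyl group, whose nitrogen leads on to a thiadiazole ring; that whole arm hangs from C4 and lies away from the axis. A neural network potential named OrbMol v2 gave both geometries and energies.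

The drawing leaves several matters open. How far do the ring planes stand from each other in the forms at either end, and how far at the summit? Which atoms face each other as the rings pass through a common plane, and how near do the hydrogens and the ether oxygen come? Does the bond C9-C6 itself stretch, and do the angles at C9 open? And what does the passage cost in energy, in each direction?

Take the angle between the rings first. In the form it leaves the twist of one ring against the other is about 70°, at the transition state 3°, in the form it reaches about 65°. At the saddle point C3 faces C2 and C1 faces C4. The dihedral angle C3-C9-C6-C4 is -179° at the transition state. The contacts come next. At the transition state, where C3 meets C2, H8···H2 is down to 1.92 Å. Where C1 passes C4, the nearest approach is H1···O7 at 2.08 Å. The framework around the axis can then be read. C9-C6 is 1.50 Å in the transition state, against 1.49 Å in the form it leaves and 1.49 Å in the form it reaches. The angle C1-C9-C6 reads 122° at the saddle, against 120° in the form it leaves and 120° in the form it reaches. The potential aims to copy ωB97M-V with def2-TZVPD.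

The energies belong to the same three stationary points and are read along this one turn of the axis. Energies are gas-phase electronic energy, counted from the starting minimum. This turn carries a barrier of 16.2 kcal/mol. One starting conformer lies behind the barrier. The step ends 2.0 kcal/mol above its start, and the same profile gives 14.2 kcal/mol for the reverse step. Only this passage was computed, not the one that brings C3 past C4.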